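Which bonds have to be made and broken, and between which named atoms, in `C[S@:4](=[O:5])[CH2:1][CH2:2]c1ccc(Br)cc1>>C[S:4][OH:5].Brc1ccc([CH:2]=[CH2:1])cc1`? As drawn, from left to right, this step is a sulfoxide syn elimination. Start on the left, with the one molecule you are given, `C[S@:4](=[O:5])[CH2:1][CH2:2]c1ccc(Br)cc1`. Its sulfur, S4, carries three groups as drawn: a methyl group, the oxygen O5 on a double bond, and the methylene carbon C1. S4 is also drawn with a defined configuration. C1 bears two hydrogens and is joined to C2. And what is on C2? Two hydrogens, one of them named H2, and a benzene ring with a bromine para to C2. You are looking at a two-carbon chain with sulfur at one end and the ring at the other.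

Now take the changes one by one. What happens to the named hydrogen? H2-C2 breaks and H2-O5 forms. Look at how those atoms are connected in the reactant: the chain of drawn bonds from O5 to C2 runs through S4 and C1. What about the link between sulfur and carbon? C1-S4 breaks, and that is the bond that parts the molecule in two. And the two carbons? C2-C1 rises to a double bond, while S4-O5 drops to a single bond.

The right side holds two molecules. In `C[S:4][OH:5]`, S4 bears its methyl group and O5, and O5 now bears the former H2. In `[CH2:1]=[CH:2]c1ccc(Br)cc1`, what is new is the double bond: C1 is now a terminal methylene end, and C2 bears one hydrogen and the ring. What of the ring and its bromine? They are drawn the same on both sides.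

Both barriers count from the reactant at its lowest located minimum, at B3LYP-D3(BJ)/def2-SVP, with geometries and harmonic frequencies of that level, as an ideal gas at 298.15 K and 1 atm; in this class one molecule passes through the saddle point. The Gibbs free energy of activation is the electronic barrier plus the changes in zero-point energy and thermal enthalpy, plus the entropy term, which is minus the temperature times the change in entropy. This reaction's barrier: 23.6 kcal/mol in electronic energy, 19.2 kcal/mol in free energy; the correction is -4.4 kcal/mol. One molecule keeps its translation and nearly all its rotation: the entropy term alone comes to -0.3 kcal/mol. 66 reactions of the class are counted: their median correction is -4.0 kcal/mol, and four of five run from -4.8 kcal/mol to -3.1 kcal/mol; here it lies inside that range. A margin of 0.9 kcal/mol around the electronic barrier less 4.0 kcal/mol took in at least four in five of these reactions: keep it for a further reaction. Here: 19.6 kcal/mol with the median correction, 19.2 kcal/mol by the calculation: 0.4 kcal/mol apart, inside the margin. B3LYP-D3(BJ)/def2-SVP puts this step's electronic barrier too low: on the same geometries ωB97M-V/def2-TZVP gives 34.5 kcal/mol.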